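`CC(=O)OC[C:4](=[O:9])[N-:2][N+:5]#[C:1]c1ccccc1`

The one bond to be made is C1-O9; the drawing of the step, `CC(=O)OC[C:4](=[O:9])[N-:2][N+:5]#[C:1]c1ccccc1>>CC(=O)OC[c:4]1[o:9][c:1](-c2ccccc2)[n:5][n:2]1`, marks no bond as broken. The step drawn here, read from left to right, is a ring closure of an N-acyl nitrile imine to a 1,3,4-oxadiazole. In the reactant, C4 carries the carbonyl oxygen O9 and a methylene group that bears the acetate ester. N2 stands between C4 and N5 and has a formal negative charge. N5 has a formal positive charge and a triple bond to C1, and C1 bears the phenyl ring. The atoms O9, C4, N2, N5 and C1 therefore make up an open chain with O9 and C1 at its two ends, so the new bond C1-O9 closes a five-membered ring. In the product, O9 stands in that ring between C1 and C4, and N2 and N5 remain bonded to each other. The phenyl ring stays on C1, the methylene group stays on C4, and the product carries no formal charges. Three drawn bonds of the chain also look different at the two ends of the step. C4-O9 is a carbonyl double bond in the reactant and a ring bond in the product. C1-N5 is a triple bond in the reactant and a ring bond in the product. N2-C4 is a single bond in the reactant and a ring bond in the product.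

For all that comes next, unless something else is named, an energy here is an electronic energy at B3LYP-D3(BJ)/def2-SVP in the gas phase, and a barrier is counted from the minimum at the reactant end of the path. Likewise, by bond order is meant the Wiberg bond order in the IAO basis, by charge the IAO charge. Along the path the bonds change in one stage. The open matters are the position of the saddle point, the height of the barrier and the course of the new bond C1-O9. Where does the transition state lie? The transition state lies at 30% of the stretch of the path in which the bonds change. The bond to look at there is C1-O9. 30% into the stretch of the path in which the bonds change, the electronic energy at B3LYP-D3(BJ)/def2-SVP in the gas phase stands at 6.5 kcal/mol above the minimum at the reactant end of the path; C1-O9 is 2.30 Å long (bond order 0.22). Judged by how far the bond changes have come, the transition state is early. How high is the barrier to this ring closure? The calculation finds a barrier of 6.5 kcal/mol in electronic energy above the minimum at the reactant end of the path at B3LYP-D3(BJ)/def2-SVP in the gas phase, and beside it stands a barrier of 5.1 kcal/mol in electronic energy above the minimum at the reactant end of the path at ωB97M-V/def2-TZVP//B3LYP-D3(BJ)/def2-SVP in the gas phase. At what point of the path is the change in C1-O9 at its midpoint? C1-O9 reaches half of its change at 63% of the stretch of the path in which the bonds change. Then the atoms C1 and O9 are the ones to look at again. 96% into the stretch of the path in which the bonds change, the electronic energy at B3LYP-D3(BJ)/def2-SVP in the gas phase stands at 19.5 kcal/mol below the minimum at the reactant end of the path; C1-O9 is 1.48 Å long (bond order 0.97). At 96% of that stretch the path is not yet at its end: the energy there lies 10.0 kcal/mol above the minimum at the product end of the path. The ring closure as a whole has a reaction energy of -29.5 kcal/mol in electronic energy between the minima at the two ends of the path at B3LYP-D3(BJ)/def2-SVP in the gas phase. B3LYP-D3(BJ)/def2-SVP puts this step's reaction energy too high: on the same geometries ωB97M-V/def2-TZVP gives -38.5 kcal/mol.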